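Reading this as a synthetic chemist, I start with what sits where. One partner is `Br[C:6]#[N+:9][O-:4]`. Bromine sits on C6, and C6 is drawn with a triple bond to N9. N9 carries O4, with a formal plus charge on N9 and a formal minus charge on O4. The new bonds go to C6 and O4, the two ends of this short chain, with N9 in the middle. The other partner is `Cc1ccc(/[CH:3]=[CH:2]/C)cc1`. Its double bond runs between C2 and C3. C3 carries a benzene ring with a methyl group at the para position, and C2 carries a plain methyl group. Each of these two alkene carbons keeps one hydrogen.

The whole change is drawn as `Br[C:6]#[N+:9][O-:4].Cc1ccc(/[CH:3]=[CH:2]/C)cc1>>Cc1ccc([C@H:3]2[C:6](Br)=[N:9][O:4][C@@H:2]2C)cc1`. The step drawn here, read from left to right, is a 1,3-dipolar cycloaddition of a nitrile oxide to an alkene.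

In the drawn product, C6-C3 and O4-C2 are the two new bonds. Bromine stays on C6, the benzene ring stays on C3, and the methyl group stays on C2. The product has a five-membered ring made of C3, C6, N9, O4 and C2. The C3-C2 bond drops to a single bond. C6-N9 is drawn triple on the left and double on the right.

What I want from the calculation is the path from the left side of that drawing to the right side. For the numbers below, unless something else is named, an energy here is an electronic energy at B3LYP-D3(BJ)/def2-SVP in the gas phase and a barrier is counted from the complex of the two partners. By bond order is meant the Wiberg bond order in the IAO basis, by charge the IAO charge.

Where on the way does the transition state lie? The transition state is reached at 28% of the stretch of the path in which the bonds change. The atoms to look at there are C6 and C3, then O4 and C2. The point at 28% of the stretch of the path in which the bonds change has an electronic energy at B3LYP-D3(BJ)/def2-SVP in the gas phase of 12.4 kcal/mol above the complex of the two partners, with 2.26 Å for C6-C3 (bond order 0.25), 2.38 Å for O4-C2 (0.20).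

How far have the two forming bonds come at that stage? At the transition state the two forming bonds stand, on average, at 24% of their change in bond order; under 40% counts as early and over 60% as late, so it is early; the per cent of the stretch measures something else, the place on the way.

How high does the transition state stand? The climb comes out as a 12.4 kcal/mol barrier above the complex of the two partners, in electronic energy at B3LYP-D3(BJ)/def2-SVP in the gas phase. Beside it stands a 15.1 kcal/mol barrier above the complex of the two partners, in electronic energy at ωB97M-V/def2-TZVP//B3LYP-D3(BJ)/def2-SVP in the gas phase. Along the path the bonds change in one stage.

What do the lengths of C6-C3 and O4-C2 look like on the far side of the top? The point at 75% of the stretch of the path in which the bonds change has an electronic energy at B3LYP-D3(BJ)/def2-SVP in the gas phase of 13.1 kcal/mol below the complex of the two partners, with 1.71 Å for C6-C3 (bond order 0.84), 1.92 Å for O4-C2 (0.66). At 75% of that stretch the path is not yet at its end: the energy there lies 28.7 kcal/mol above the minimum at the product end of the path. For the whole step, the calculation finds a reaction energy that comes to -41.8 kcal/mol between the minima at the two ends of the path, in electronic energy at B3LYP-D3(BJ)/def2-SVP in the gas phase. With the geometries unchanged, a better level, ωB97M-V/def2-TZVP, gives this step a reaction energy of -52.1 kcal/mol.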